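`CC(C)(C)O[C:8](=[CH2:2])[CH-:7][N+:1](C)=[CH2:5]>>CC(C)(C)O[C:8]1=[CH:7][N:1](C)[CH2:5][CH2:2]1`

`C[C:8](=[CH2:2])[CH-:7][N+:1](C)=[CH2:5]>>C[C:8]1=[CH:7][N:1](C)[CH2:5][CH2:2]1`

The two reactions drawn here belong to one class: read from left to right, each is a 1,5-electrocyclisation of a C-vinyl azomethine ylide.

In the tert-butoxy member and the methyl member alike, the reacting chain is made of the same five atoms: C2, C8, C7, N1 and C5. N1 carries a methyl group and a positive charge and is doubly bonded to the methylene carbon C5. C7, a carbon with one hydrogen and a negative charge, joins N1 to C8, and C8 is doubly bonded to the methylene carbon C2. C5 and C2, the two ends of this chain, are the atoms that meet. In both reactions C5-C2 forms, the one new bond of the step. N1-C5 drops to a single bond, C8-C2 drops to a single bond, and C7-C8 rises to a double bond. No atom loses a neighbour, and the formal charges of the drawn reactant are gone from the drawn product. The one changed group stands on C8: a tert-butoxy group, bound through its oxygen, in the tert-butoxy member, and a methyl group in the methyl member. C8 is bonded directly to C2, one end of the new bond. Each product is a neutral ring of five atoms: N1, C5, C2, C8 and C7.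

One set of geometries, from B3LYP-D3(BJ)/def2-SVP, serves both levels; for either member a barrier is the height above the reactant at its lowest located minimum; electronic energy and the gas phase apply to every barrier here; gaps of 1.0 kcal/mol or less are left uncalled.

At B3LYP/def2-SVP, the tert-butoxy member has a barrier of 10.2 kcal/mol and the methyl member one of 11.3 kcal/mol; the gap is 1.1 kcal/mol, and the lower barrier is the tert-butoxy member's.

For the tert-butoxy member the barrier at B3LYP-D3(BJ)/def2-SVP is 10.1 kcal/mol, for the methyl member it is 10.8 kcal/mol; at 0.7 kcal/mol apart the two are too close to call.

The barriers move by -0.1 kcal/mol for the tert-butoxy member and by -0.5 kcal/mol for the methyl member between B3LYP/def2-SVP and B3LYP-D3(BJ)/def2-SVP; the methyl member's barrier less the tert-butoxy member's makes a gap of +1.1 kcal/mol before the change and of +0.7 kcal/mol after, a move of 0.4 kcal/mol.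

Over 123 counted pairs, made of 79 reactions of this class, the sizes of the moves have these medians: 0.2 kcal/mol for a barrier, 0.1 kcal/mol for a gap; for eight of ten gaps the move is 0.6 kcal/mol or less; counted over the 65 pairs whose gap is called at B3LYP/def2-SVP: the same order at B3LYP-D3(BJ)/def2-SVP in 59, the other order in none, too close to call in 6; this pair is one of those counted.

As for a further pair of this class, the gap at B3LYP-D3(BJ)/def2-SVP is estimated as the gap at B3LYP/def2-SVP, plus or minus 0.6 kcal/mol in eight cases of ten; a single barrier is another matter: its median move, 0.2 kcal/mol, is at least twice the gap's, 0.1 kcal/mol; the 0.6 kcal/mol comes from the spread of the gaps' moves and says nothing of the error of either level.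

Worked on this pair: a move of 0.4 kcal/mol, within the allowance of 0.6 kcal/mol; the pair's order, called at B3LYP/def2-SVP, comes too close to call at B3LYP-D3(BJ)/def2-SVP.

How often such an estimate holds was counted on some computed cases of the class; for further cases it may hold less often.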